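`C[Si:4](C)(C)[CH2:8][C:3](c1cccc(C#N)c1)=[O:6]`

A trimethylsilyl group stands on the methylene carbon C8, and C8 is bonded to the carbonyl carbon C3; C3 also carries O6 and a phenyl ring, which bears a cyano group meta to C3. The reaction as drawn is `C[Si:4](C)(C)[CH2:8][C:3](c1cccc(C#N)c1)=[O:6]>>C[Si:4](C)(C)[O:6][C:3](c1cccc(C#N)c1)=[CH2:8]`. Both sides hold the same atoms, so the step is an isomerisation: nothing enters and nothing leaves. Going through the two sides atom by atom locates the change. On the left, Si4 is bonded to C8 and to three methyl groups, and O6 is bonded to C3 alone, by a double bond. On the right, Si4 still has its three methyl groups, but its fourth bond runs to O6, and O6 links Si4 and C3 by two single bonds. C8 keeps both of its hydrogens and ends as a methylene end, double-bonded to C3. C3 has the same three neighbours on both sides: C8, O6 and a ring carbon. What differs at C3 is the place of its double bond, which joins it to O6 on the left and to C8 on the right. The silicon thus passes from C8 to O6, two atoms along the chain C8, C3, O6. The cyano group, the phenyl ring and the methyl groups are drawn alike on both sides, so none of their bonds belongs to the change. The reactant is a ketone with silicon on the carbon next to the carbonyl group, and the product is a silyl enol ether. How high is the barrier of this transfer?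

Energies are electronic, at B3LYP-D3(BJ)/def2-SVP; the barrier is counted from the minimum at the reactant end of the path; each number in a solvent rests on single points at the gas-phase geometries and is set against the gas phase; 0.5 kcal/mol or less counts as about the same. The calculation finds for this transfer a barrier of 34.3 kcal/mol in the gas phase. Acetonitrile raises the barrier by 1.6 kcal/mol in the conductor-like model and raises it by 1.4 kcal/mol in SMD. Toluene raises the barrier by 0.9 kcal/mol in the conductor-like model and raises it by 0.7 kcal/mol in SMD. In the conductor-like model the barrier comes out 0.7 kcal/mol higher in acetonitrile than in toluene. Charges are IAO charges. The labelled atoms are the silicon Si4, the methylene carbon C8, the carbonyl carbon C3 and the carbonyl oxygen O6 as drawn: Si4-O6 forms, Si4-C8 breaks, C8-C3 rises to a double bond and C3-O6 drops to a single bond. At the transition state the labelled atoms bear about as much charge, signs aside, as at the reactant end of the path. Of every 100 steps computed alike whose labelled atoms bear about as much charge, signs aside, at the transition state, acetonitrile in the conductor-like model lowers the barrier in 46, leaves it about the same in 36 and raises it in 18: this step is one of the 18 with the higher barrier; in SMD acetonitrile raises this step's barrier.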